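Study notes: how many numbers can one saddle point carry? The step as drawn: `[CH:4]#[N+:9][CH2-:3].Clc1ccccc1C[C:6]#[CH:1]>>Clc1ccccc1C[C:6]1=[CH:1][CH:4]=[N:9][CH2:3]1`. C6 carries a methylene that links it to a benzene ring, with a chlorine ortho to that link, and C1 carries one hydrogen. In the other partner N9 bears the formal plus charge and stands between C4, which carries one hydrogen, and C3, a methylene end with the formal minus charge. As drawn, from left to right, this step is a 1,3-dipolar cycloaddition of a nitrile ylide to an alkyne. Two bonds form, C4-C1 and C3-C6. The product is a five-membered ring holding one nitrogen.

What should the structures alone tell me? The forecaster reasoned that the ylide would be very reactive, with high frontier orbitals and a bent terminus already distorted toward the saddle point. It thought a terminal alkyne would be a good partner for the dipole. The forecaster judged that the benzyl group beside C3 would add some cost to the barrier. The forecaster reasoned that two pi bonds would give way to two sigma bonds and that the charge separation of the ylide would be relieved.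

Time for energies. Here the level is ωB97M-V/def2-TZVP//B3LYP-D3(BJ)/def2-SVP in the gas phase, energies are told in electronic energy and a barrier is measured from the separated molecules, save where something else is named. The climb to the saddle point comes out as a barrier of 10.0 kcal/mol at ωB97M-V/def2-TZVP//B3LYP-D3(BJ)/def2-SVP in the gas phase, in electronic energy, above the separated molecules. The blind forecast of 9.0 kcal/mol for the barrier in electronic energy above the separated molecules at ωB97M-V/def2-TZVP//B3LYP-D3(BJ)/def2-SVP in the gas phase proved 1.0 kcal/mol too low, which counts as a hit.

Now the zero. The minimum at the reactant end of the path is a second starting point. From it the saddle point shows a barrier of 13.7 kcal/mol at ωB97M-V/def2-TZVP//B3LYP-D3(BJ)/def2-SVP in the gas phase, in electronic energy, above the complex of the two partners. The distance between the two zeros can be read at the geometry's own level too. Counted from the complex of the two partners the barrier in electronic energy at B3LYP-D3(BJ)/def2-SVP in the gas phase is 5.1 kcal/mol higher than counted from the separated molecules. One caution: in a basis of this size each partner borrows the other's basis functions once the two are close, which lowers the complex and the transition state by a few kcal/mol against the separated molecules (basis-set superposition).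

Next, keep the structures and change the method. With the saddle point and the minima on both sides kept as optimised at B3LYP-D3(BJ)/def2-SVP, the barrier in electronic energy above the separated molecules in the gas phase comes to 6.7 kcal/mol at B3LYP-D3(BJ)/def2-SVP, 12.9 kcal/mol at B3LYP/6-31G(d), 8.3 kcal/mol at M06-2X/6-31G(d), 5.9 kcal/mol at PBE0-D3(BJ)/def2-SVP and 10.0 kcal/mol at ωB97M-V/def2-TZVP. Now the shifts, one by one. First, from B3LYP-D3(BJ)/def2-SVP to B3LYP/6-31G(d)//B3LYP-D3(BJ)/def2-SVP the barrier, counted from the separated molecules, rises by 6.2 kcal/mol; both barriers are in electronic energy in the gas phase. Second, from B3LYP-D3(BJ)/def2-SVP to M06-2X/6-31G(d)//B3LYP-D3(BJ)/def2-SVP the barrier, counted from the separated molecules, rises by 1.6 kcal/mol; both barriers are in electronic energy in the gas phase. Third, from B3LYP-D3(BJ)/def2-SVP to PBE0-D3(BJ)/def2-SVP//B3LYP-D3(BJ)/def2-SVP the barrier, counted from the separated molecules, moves by 0.8 kcal/mol: the two values count as about the same; both barriers are in electronic energy in the gas phase.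

Last come four continuum media. The barrier, counted from the separated molecules, rises by 2.4 kcal/mol on the way from the gas phase into a conductor-like polarizable continuum model of acetonitrile, at B3LYP-D3(BJ)/def2-SVP, in electronic energy. Switching the model for that solvent, the barrier, counted from the separated molecules, rises by 2.0 kcal/mol on the way from the gas phase into the SMD (solvation model based on density) continuum model of acetonitrile, at B3LYP-D3(BJ)/def2-SVP, in electronic energy. Moving to the other solvent, the barrier, counted from the separated molecules, rises by 1.3 kcal/mol on the way from the gas phase into a conductor-like polarizable continuum model of toluene, at B3LYP-D3(BJ)/def2-SVP, in electronic energy. With its second model, the barrier, counted from the separated molecules, rises by 1.2 kcal/mol on the way from the gas phase into the SMD (solvation model based on density) continuum model of toluene, at B3LYP-D3(BJ)/def2-SVP, in electronic energy.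

Where does the step lead? The path ends with a -91.7 kcal/mol reaction energy at ωB97M-V/def2-TZVP//B3LYP-D3(BJ)/def2-SVP in the gas phase, in electronic energy, between the minima at the two ends of the path. The geometry's own level has a -88.4 kcal/mol reaction energy at B3LYP-D3(BJ)/def2-SVP in the gas phase, in electronic energy, between the minima at the two ends of the path. The two sides show a -95.4 kcal/mol reaction energy at ωB97M-V/def2-TZVP//B3LYP-D3(BJ)/def2-SVP in the gas phase, in electronic energy, between the separate, relaxed molecules of the two sides. The blind forecast of -66.0 kcal/mol for the reaction energy in electronic energy between the separate, relaxed molecules of the two sides at ωB97M-V/def2-TZVP//B3LYP-D3(BJ)/def2-SVP in the gas phase proved 29.4 kcal/mol too high.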